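The bonds to be made in `C/[N+:5]([O-:6])=[CH:4]/c1cccc(Cl)c1.C/[CH:7]=[CH:9]\C=O>>C[N:5]1[O:6][C@H:9](C=O)[C@H:7](C)[C@@H:4]1c1cccc(Cl)c1` are C4-C7 and O6-C9. These are two new bonds, and each joins one molecule to the other. C4-N5 drops to a single bond, and C7-C9 drops to a single bond. The step drawn here, read from left to right, is a 1,3-dipolar cycloaddition of a nitrone to an alkene.

The nitrone is `C/[N+:5]([O-:6])=[CH:4]/c1cccc(Cl)c1`. Its N5 carries a methyl group and O6, with a formal positive charge on N5 and a formal negative charge on O6; C4 carries a hydrogen and a chlorophenyl group. The alkene is `C/[CH:7]=[CH:9]\C=O`: C7 carries a methyl group and C9 carries a formyl group. The product `C[N:5]1[O:6][C@H:9](C=O)[C@H:7](C)[C@@H:4]1c1cccc(Cl)c1` holds a ring of five atoms, running N5, O6, C9, C7, C4, and its drawing has no formal charges. The methyl group stays on N5, the aryl group on C4, the second methyl group on C7 and the formyl group on C9.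

The transition state of this path is exo, with the formyl group as reference group, and s-cis at the carbonyl group on C9. Three things are open. Where on the path does it lie, how high does it stand, and how far have the bond changes come there?

For the energies, unless something else is named, an energy here is an electronic energy at B3LYP-D3(BJ)/def2-SVP in the gas phase and a barrier is counted from the complex of the two partners. For the bonds, the bond orders are of Wiberg's kind, in the IAO basis and the charges are IAO charges. What are the distances C4-C7 and O6-C9 at the opening point of the stretch in which they change? 3% into the stretch of the path in which the bonds change, the electronic energy at B3LYP-D3(BJ)/def2-SVP in the gas phase stands at 6.8 kcal/mol above the complex of the two partners; C4-C7 is 2.68 Å long (bond order 0.07), O6-C9 is 2.55 Å long (0.05).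

Where does the transition state lie? The transition state lies at 50% of the stretch of the path in which the bonds change.

How high does it stand? In the calculation it carries a 19.7 kcal/mol barrier above the complex of the two partners, in electronic energy at B3LYP-D3(BJ)/def2-SVP in the gas phase. The same transition state carries a 22.7 kcal/mol barrier above the complex of the two partners, in electronic energy at ωB97M-V/def2-TZVP//B3LYP-D3(BJ)/def2-SVP in the gas phase.

How far have the bond changes come there? Judged by how far the bond changes have come at the transition state, 44% on average (under 40% early, over 60% late), the transition state is central; the per cent of the stretch says where it lies on the way, which is another measure. The path runs in one stage.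

What do C4-C7 and O6-C9 look like at a point beyond the transition state? 76% into the stretch of the path in which the bonds change, the electronic energy at B3LYP-D3(BJ)/def2-SVP in the gas phase stands at 11.2 kcal/mol above the complex of the two partners; C4-C7 is 1.68 Å long (bond order 0.84), O6-C9 is 1.90 Å long (0.62). From the point at 76% of that stretch the energy has 21.2 kcal/mol yet to fall to the minimum at the product end of the path. The calculation gives the step a reaction energy of -10.0 kcal/mol between the minima at the two ends of the path, in electronic energy at B3LYP-D3(BJ)/def2-SVP in the gas phase. B3LYP-D3(BJ)/def2-SVP puts this step's reaction energy too high: on the same geometries ωB97M-V/def2-TZVP gives -19.8 kcal/mol.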